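The forecaster's first thought, looking at `C[C@@:6]1([C:3](=O)O)C[C@@H:9]1[CH3:8]`, would be of a square of four carbons. Let us put the atoms on the board ourselves. C6 is a ring carbon of the cyclopropane and bears a methyl group and the carboxyl carbon C3. Its ring neighbour C9 bears the methyl carbon C8. In the products, `C[C:6]1=[CH:9]C1` and `O=[C:3](O)[CH3:8]`, the carboxyl carbon is bonded to that methyl carbon. So C6-C3 breaks, C9-C8 breaks, C8-C3 forms, and C6-C9 rises to a double bond inside the three-membered ring. The reacting atoms C6, C3, C8 and C9 form a ring of four atoms at the transition state.

The forecaster reasoned that such a four-centre swap of two carbon-carbon single bonds should be electronically very unfavourable, since the orbitals at C8 and C3 would point poorly toward their new partners. It reasoned, mistakenly, that the molecule would offer no lone pair and no pi system to relay the electrons; in fact the carboxyl group has a pi bond at C3 and lone pairs on its oxygens. The forecaster judged the help from the carboxyl group and from the methyl group on C6 to be weak, and it thought the cyclopropene side would be costly. A very high barrier was therefore expected. The forecaster pictured a central transition state. Both breaking bonds should be strongly stretched, in the forecaster's view, and C9-C8 was expected to be the longer one because the methyl carbon would have to be pried away further for C3 to reach it.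

Now we turn to the geometry of the saddle point. The calculation gives C8-C3 at 1.76 Å and C6-C3 at 1.61 Å and C9-C8 at 2.22 Å at the transition state. We set the two breaking bonds side by side: C6-C3 at the transition state, 1.61 Å, is shorter than C9-C8, 2.22 Å.

Lengths are one view of the four-membered ring, and bond orders are another. A word on definitions: the bond orders are of Wiberg's kind, in the IAO basis and the charges are IAO charges, at B3LYP-D3(BJ)/def2-SVP on the data set's geometries. The calculation gives a C6-C3 bond order of 0.74 at the transition state and a C9-C8 bond order of 0.23, and for the new bond a C8-C3 bond order of 0.68. The ring bond shows a C6-C9 bond order of 1.11. On how far each breaking bond has changed: C6-C3 stands at 23% of its change in bond order, and C9-C8 stands at 78% of its change in bond order. For the new bond, C8-C3 stands at 69% of its change in bond order. Over the set, the three forming and breaking bonds have made 57% of their change in bond order on average. For the evenness of these changes the calculation gives a synchronicity of 0.70 at the transition state. At the migrating methyl carbon and its new partner we find C8 with a charge of -0.49 e at the transition state and C3 with a charge of 0.47 e.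

Now we need energies, and a convention for them: barriers are counted from the reactant as the data set optimised it on its own; unless something else is named they are given in electronic energy, in the gas phase, at B3LYP-D3/TZVP. Bond orders and charges are ours, at B3LYP-D3(BJ)/def2-SVP on the geometries of the RGD1 data set; the energies are that set's own, at B3LYP-D3/TZVP; the set assigned the saddle point to this reaction with a trained classifier, and it reports no path followed from it at a DFT level. For the forward step the calculation gives a barrier in electronic energy at B3LYP-D3/TZVP in the gas phase (above the reactant as the data set optimised it on its own) that comes to 124.0 kcal/mol. Between the two sides it gives a 52.2 kcal/mol reaction energy in electronic energy at B3LYP-D3/TZVP in the gas phase (between the molecules of the two sides, each as the data set optimised it on its own). For the way back it gives a reverse barrier of 71.8 kcal/mol in electronic energy at B3LYP-D3/TZVP in the gas phase (above the separate products, each as the data set optimised it on its own).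

We go down the board item by item. On the barrier: the blind forecast of 96.0 kcal/mol for the barrier in electronic energy at B3LYP-D3/TZVP in the gas phase (above the reactant as the data set optimised it on its own) came out 28.0 kcal/mol too low. On the place of the transition state: the blind forecast that the transition state would be central holds: the transition state is central. On the bond to the carboxyl carbon: the blind forecast of 2.15 Å for C6-C3 at the transition state came out 0.54 Å too long. On the bond to the methyl carbon: the forecast of 2.25 Å for C9-C8 came out 0.03 Å too long, which counts as a hit.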